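The ring of atoms in which the bonds change is what you look for in this reaction: `CC(=O)O/[CH:5]=[CH:1]\[CH:6]=[CH2:3].N#C[C:8]#[CH:7]>>CC(=O)O[C@@H:5]1[CH:1]=[CH:6][CH2:3][C:8](C#N)=[CH:7]1`. The step drawn here, read from left to right, is a Diels-Alder reaction with an alkyne as the dienophile.

Which atoms make up that ring? At the saddle point the reacting atoms form a ring of six atoms: C3, C6, C1, C5, C7 and C8. Four of them come from one molecule and two from the other.

What are the two molecules? The diene `[CH2:3]=[CH:6]/[CH:1]=[CH:5]\OC(C)=O` is an open chain of four carbons, C5, C1, C6 and C3, with double bonds at C5-C1 and C6-C3 and a single bond at C1-C6. C5 carries one hydrogen and the oxygen of an acetate ester, and C3 is a methylene end. The alkyne `[CH:7]#[C:8]C#N` has its triple bond between C8 and C7. C8 bears the cyano group, and C7 bears a hydrogen.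

Which bonds change? Two bonds form, both between carbons of the two molecules. C3-C8 forms, joining the methylene end of the diene to the carbon with the cyano group. C5-C7 forms, joining the carbon with the ester oxygen to the carbon with the hydrogen. Inside the diene, C1-C5 drops to a single bond, C3-C6 drops to a single bond, and C6-C1 rises to a double bond. Inside the alkyne, C8-C7 drops to a double bond.

And what is new in the product `CC(=O)O[C@@H:5]1[CH:1]=[CH:6][CH2:3][C:8](C#N)=[CH:7]1`? It has a closed ring of six carbons. C5 is now a stereocentre, bearing the ester oxygen and one hydrogen. C3 is a methylene group in the ring, C8 bears the cyano group on its double bond, and C7, C1 and C6 bear one hydrogen each.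

In this class two molecules meet at the saddle point; level, geometries and harmonic frequencies: B3LYP-D3(BJ)/def2-SVP; ideal gases, 298.15 K, 1 atm each; barriers count from the separated molecules. From electronic to Gibbs free energy a barrier adds three changes: zero-point energy, thermal enthalpy, and entropy times minus the temperature. The barrier goes from 16.7 kcal/mol in electronic energy to 29.6 kcal/mol in free energy: by +12.9 kcal/mol. The entropy term alone comes to +12.7 kcal/mol: at the saddle point two molecules move as one unit, and free motion has turned into vibration. 78 reactions counted for the class: a median correction of +12.2 kcal/mol, four in five between +11.3 kcal/mol and +12.6 kcal/mol; here it lies over that range. A margin of 0.9 kcal/mol around the electronic barrier plus 12.2 kcal/mol took in at least four in five of these reactions: keep it for a further reaction. This reaction's own sum, 28.9 kcal/mol, misses the computed 29.6 kcal/mol by 0.7 kcal/mol: inside the margin; the margin is the longer of that range's two sides from the median, so a reaction beyond the end nearer the median can still lie inside it.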